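`CC(=O)[N-:5]/[N+:7](C)=[N:2]/C.FC[C:4]#[CH:1]`

Two bonds have to form in this step and none has to break outright: N2-C1 forms, and N5-C4 forms.

The step as drawn is `CC(=O)[N-:5]/[N+:7](C)=[N:2]/C.FC[C:4]#[CH:1]>>CC(=O)[N:5]1[N:7](C)[N:2](C)[CH:1]=[C:4]1CF`. On the left stands the azimine `C/[N:2]=[N+:7](\C)[N-:5]C(C)=O`, a chain of three nitrogen atoms, N5, N7 and N2. N5 carries the acetyl group and the formal negative charge, N7 carries a methyl group and the formal positive charge, and N2 carries a methyl group. The alkyne `[CH:1]#[C:4]CF` has its triple bond between C1, which bears a hydrogen, and C4, which bears the fluoromethyl group.

The product `CC(=O)[N:5]1[C:4](CF)=[CH:1][N:2](C)[N:7]1C` holds a five-membered ring. Its ring atoms, in order, are N5, N7, N2, C1 and C4, and the formal charges are gone. The acetyl group stays on N5, which now stands next to C4, and the fluoromethyl group stays on C4. N7 stays bonded to both N2 and N5 and keeps its methyl group. N2-N7, drawn double on the left, drops to a single bond. C1-C4, drawn triple on the left, drops to a double bond. The step drawn here, read from left to right, is a 1,3-dipolar cycloaddition of an azimine to an alkyne.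

For what comes next, energies are given in electronic energy at B3LYP-D3(BJ)/def2-SVP in the gas phase, unless something else is named, and a barrier is counted from the complex of the two partners. Throughout, by bond order is meant the Wiberg bond order in the IAO basis, by charge the IAO charge. What separates N2 from C1, and N5 from C4, near the beginning of the stretch in which these bonds change? 3% into the stretch of the path in which the bonds change, the electronic energy at B3LYP-D3(BJ)/def2-SVP in the gas phase stands at 5.1 kcal/mol above the complex of the two partners; N2-C1 is 2.52 Å long (bond order 0.08), N5-C4 is 2.64 Å long (0.05).

Where on that stretch does the transition state lie? The transition state lies at 38% of the stretch of the path in which the bonds change.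

How high does the transition state stand? The calculation gives a barrier of 11.2 kcal/mol in electronic energy above the complex of the two partners at B3LYP-D3(BJ)/def2-SVP in the gas phase. Beside it stands a barrier of 14.4 kcal/mol in electronic energy above the complex of the two partners at ωB97M-V/def2-TZVP//B3LYP-D3(BJ)/def2-SVP in the gas phase.

How much of the change in bond order have N2-C1 and N5-C4 made at the transition state? The two forming bonds have made 28% of their change in bond order at the transition state, on average: by that measure (under 40% early, over 60% late) it is early; where it lies on the way, in per cent of the stretch, is another measure. Along the path the bonds change in one stage.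

At a second point of the stretch, the atoms to look at are again N2 with C1 and N5 with C4. 50% into the stretch of the path in which the bonds change, the electronic energy at B3LYP-D3(BJ)/def2-SVP in the gas phase stands at 9.4 kcal/mol above the complex of the two partners; N2-C1 is 1.96 Å long (bond order 0.53), N5-C4 is 2.14 Å long (0.39). The point at 50% of that stretch is not the path's end: its energy stands 63.5 kcal/mol above the minimum at the product end of the path. The calculation finds a reaction energy of -54.1 kcal/mol in electronic energy between the minima at the two ends of the path at B3LYP-D3(BJ)/def2-SVP in the gas phase.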